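A: We begin at the reactant end of the path, with the whole step as drawn: `COC(=O)[C@@]1(CO)C[C@H:4]2[N:9]=[N:7][C@@H:3]1[CH:2]=[N:6]2>>COC(=O)[C@@]1(CO)C[CH:4]=[N:6][CH:2]=[CH:3]1.[N:7]#[N:9]`.

B: Read the reactant for me. What holds C3 and C4 together?

A: Three bridges. C3 and C4 are the two bridgeheads of `COC(=O)[C@@]1(CO)C[C@@H:4]2[N:6]=[CH:2][C@H:3]1[N:7]=[N:9]2`, and each carries one hydrogen. One bridge is N7 and N9, joined by a double bond, with N7 on C3 and N9 on C4. Another is C2 and N6, also joined by a double bond, with C2 on C3 and N6 on C4. The third bridge holds two carbons: a methylene on C4 and a quaternary carbon on C3. That quaternary carbon carries the ester group and the hydroxymethyl group.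

B: So the two bridges with nitrogen in them and the two bridgeheads make a six-membered ring, and the two carbons span it.

A: As drawn, from left to right, this step is a retro-Diels-Alder loss of dinitrogen from the bridged adduct of an azine and an alkene or allene.

B: Which bonds have to go?

A: C3-N7 breaks and N9-C4 breaks. N7 and N9 leave as `N#N`.

B: And what remains of the rest?

A: A six-membered ring, `COC(=O)[C@]1(CO)[CH:3]=[CH:2][N:6]=[CH:4]C1`. C3-C2 rises to a double bond, C4-N6 rises to a double bond, and N6-C2 drops to a single bond. C3 stays bonded to the quaternary carbon, and C4 stays bonded to the methylene. The ester group and the hydroxymethyl group stay where they are. Every pair of atoms bonded in the two products is already bonded in the reactant.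

B: Then we need numbers.

A: What follows is electronic energy at B3LYP-D3(BJ)/def2-SVP in the gas phase, with each barrier counted from the minimum at the reactant end of the path, wherever nothing else is named. Bond orders are Wiberg bond orders in the IAO basis.

B: Take C3-N7 and N9-C4. What do they measure, and what bond orders do they carry?

A: In the calculation, 1% of the way along the stretch of the path in which the bonds change, the electronic energy at B3LYP-D3(BJ)/def2-SVP in the gas phase lies 1.6 kcal/mol above the minimum at the reactant end of the path; C3-N7 measures 1.58 Å (bond order 0.88), N9-C4 measures 1.55 Å (0.89).

B: Where does the transition state lie?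

A: The transition state is reached at 28% of the stretch of the path in which the bonds change. Judged by how far the bond changes have come, the transition state is early.

B: How high is it?

A: The calculation gives an 8.5 kcal/mol barrier at B3LYP-D3(BJ)/def2-SVP in the gas phase, in electronic energy, above the minimum at the reactant end of the path. Beside it stands an 11.9 kcal/mol barrier at ωB97M-V/def2-TZVP//B3LYP-D3(BJ)/def2-SVP in the gas phase, in electronic energy, above the minimum at the reactant end of the path. The path has a single stage.

B: What do C3-N7 and N9-C4 measure beyond the transition state?

A: 97% of the way along the stretch of the path in which the bonds change, the electronic energy at B3LYP-D3(BJ)/def2-SVP in the gas phase lies 19.4 kcal/mol below the minimum at the reactant end of the path; C3-N7 measures 2.50 Å (bond order 0.05), N9-C4 measures 2.52 Å (0.05). From the point at 97% of that stretch the energy has 12.8 kcal/mol yet to fall to the minimum at the product end of the path. The step carries a -32.2 kcal/mol reaction energy at B3LYP-D3(BJ)/def2-SVP in the gas phase, in electronic energy, between the minima at the two ends of the path.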